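`C=C[C:7]#[N+:4][O-:1].CO/[CH:6]=[CH:3]/C#N`

The ring in which the bonds change has five atoms: C7, N4 and O1 from one molecule, C3 and C6 from the other. The nitrile oxide is `C=C[C:7]#[N+:4][O-:1]`. Its linear unit runs from O1, which carries the formal negative charge, through N4, which carries the formal positive charge, to C7. C7 bears a vinyl group, and the carbon-carbon double bond of that group stands outside the reacting ring. The alkene is `CO/[CH:6]=[CH:3]/C#N`, with one hydrogen and one substituent on each end of its double bond. C6 bears a methoxy group, attached through its oxygen. C3 bears a cyano group, attached through its carbon. The two groups are drawn trans across the double bond.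

The reaction as a whole is `C=C[C:7]#[N+:4][O-:1].CO/[CH:6]=[CH:3]/C#N>>C=C[C:7]1=[N:4][O:1][C@@H:3](C#N)[C@@H:6]1OC`. Two bonds form: C7-C6 joins the carbon end of the nitrile oxide to the methoxy-bearing carbon, and O1-C3 joins its oxygen end to the cyano-bearing carbon. In the same step, C6-C3 drops to a single bond, and C7-N4, drawn as a triple bond in the nitrile oxide, is drawn as a double bond in the product. The formal charges on N4 and O1 are gone from the drawn product.

The product is `C=C[C:7]1=[N:4][O:1][C@@H:3](C#N)[C@@H:6]1OC`, an isoxazoline whose ring holds three carbons, one nitrogen and one oxygen. The vinyl group stays on C7, which is now a ring carbon double-bonded to N4. The methoxy group stays on C6, the ring carbon between C7 and C3. The cyano group stays on C3, the ring carbon bonded to O1, and its triple bond is unchanged. C3 and C6 each keep one hydrogen, and both are drawn as stereocentres.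

For this reaction's class there is a card, counted over 33 reactions that we computed ourselves; as drawn, each is a 1,3-dipolar cycloaddition of a nitrile oxide to an alkene, and each has a path that joins its two ends; all of them pair a nitrile oxide with an (E)-1,2-disubstituted alkene, and vary in the group on the nitrile oxide's carbon and in the (E) group on the beta carbon of the unsaturated nitrile. A barrier counts from the separated molecules; all energies are electronic, at ωB97M-V/def2-TZVP//B3LYP-D3(BJ)/def2-SVP in the gas phase. The card's barriers have a median of 14.0 kcal/mol; eight of ten lie between 10.8 kcal/mol and 21.3 kcal/mol. How far such an estimate carries, the members show: left out in turn and given the median of the others, they are missed by 4.5 kcal/mol on the mean; for 9% of them the estimate lies within two kcal/mol. The card's estimate for this reaction, made without it, comes to 14.0 kcal/mol. The barrier from the calculation itself is 19.0 kcal/mol. Against the card's middle eight tenths this barrier lies inside the span. The estimate came out 5.0 kcal/mol too low, a miss about as large as the card's mean error of 4.5 kcal/mol. At the saddle point, C7-C6: between 2.04 Å and 2.20 Å in eight of ten of the card's reactions, 2.14 Å by the card's estimate, 2.06 Å in the calculation; O1-C3: between 2.25 Å and 2.45 Å in eight of ten of the card's reactions, 2.32 Å by the card's estimate, 2.30 Å in the calculation. As judged by how far its bonds have changed, the saddle point is early.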